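`CC[C:2]#[N+:6][O-:8].CN(C)/[CH:4]=[CH:5]/C#N`

Note to self on what "the barrier" of this cycloaddition means. Bonds to make: C2-C4 forms and O8-C5 forms. Nothing breaks outright. In the drawn structures C2-N6 drops to a double bond, and C4-C5 drops to a single bond. The partners are `CC[C:2]#[N+:6][O-:8]`, which carries an ethyl group on C2, and `CN(C)/[CH:4]=[CH:5]/C#N`, with the dimethylamino group on C4 and the cyano group on C5. The product is `CC[C:2]1=[N:6][O:8][C@H:5](C#N)[C@H:4]1N(C)C`. At the transition state the reacting atoms form a ring of five atoms: C2, N6, O8, C5, C4.

Questions to keep open while reading on. How high is the saddle point? From which starting point is that height counted? What does the same geometry give at other levels, and in a continuum solvent?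

Convention for these notes: barriers are counted from the separated molecules; unless something else is named they are given in electronic energy, in the gas phase, at ωB97M-V/def2-TZVP//B3LYP-D3(BJ)/def2-SVP. With that fixed, the calculation gives a barrier of 21.7 kcal/mol in electronic energy above the separated molecules at ωB97M-V/def2-TZVP//B3LYP-D3(BJ)/def2-SVP in the gas phase.

Now the starting point of the count. The two molecules also form a complex ahead of the saddle point, and the same saddle point then shows a barrier of 30.7 kcal/mol in electronic energy above the complex of the two partners at ωB97M-V/def2-TZVP//B3LYP-D3(BJ)/def2-SVP in the gas phase. As for the distance between the two zeros, counted from the complex of the two partners the barrier in electronic energy at B3LYP-D3(BJ)/def2-SVP in the gas phase is 11.1 kcal/mol higher than counted from the separated molecules. The depth of the complex is no sharp number here: in a double-zeta basis close partners borrow each other's basis functions, and that lowers both the complex and the transition state by a few kcal/mol against the separated molecules.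

Next, the level of theory, geometries untouched. Side by side: on the geometries optimised at B3LYP-D3(BJ)/def2-SVP, the saddle point's and those of the minima on both sides, the barrier in electronic energy above the separated molecules in the gas phase comes to 17.2 kcal/mol at B3LYP-D3(BJ)/def2-SVP, 25.6 kcal/mol at M06-2X/def2-TZVP, 19.9 kcal/mol at PBE0-D3(BJ)/def2-TZVP, 24.4 kcal/mol at ωB97X-D/def2-TZVP and 21.7 kcal/mol at ωB97M-V/def2-TZVP. Now the shifts, one by one. Going from B3LYP-D3(BJ)/def2-SVP to PBE0-D3(BJ)/def2-TZVP//B3LYP-D3(BJ)/def2-SVP, in electronic energy in the gas phase, raises the barrier, counted from the separated molecules, by 2.7 kcal/mol. Going from B3LYP-D3(BJ)/def2-SVP to ωB97X-D/def2-TZVP//B3LYP-D3(BJ)/def2-SVP, in electronic energy in the gas phase, raises the barrier, counted from the separated molecules, by 7.2 kcal/mol. Going from B3LYP-D3(BJ)/def2-SVP to M06-2X/def2-TZVP//B3LYP-D3(BJ)/def2-SVP, in electronic energy in the gas phase, raises the barrier, counted from the separated molecules, by 8.4 kcal/mol.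

Finally the medium, with two continuum models for each of two solvents. For toluene, going from the gas phase to a conductor-like polarizable continuum model of toluene at B3LYP-D3(BJ)/def2-SVP, in electronic energy, raises the barrier, counted from the separated molecules, by 2.3 kcal/mol, and going from the gas phase to the SMD (solvation model based on density) continuum model of toluene at B3LYP-D3(BJ)/def2-SVP, in electronic energy, raises the barrier, counted from the separated molecules, by 3.4 kcal/mol. For acetonitrile, going from the gas phase to a conductor-like polarizable continuum model of acetonitrile at B3LYP-D3(BJ)/def2-SVP, in electronic energy, raises the barrier, counted from the separated molecules, by 4.2 kcal/mol, and going from the gas phase to the SMD (solvation model based on density) continuum model of acetonitrile at B3LYP-D3(BJ)/def2-SVP, in electronic energy, raises the barrier, counted from the separated molecules, by 4.4 kcal/mol.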